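Which bonds are new and which are gone in the step `CO[C:2]1=[CH:9][CH:5]=[CH:1]C1.N#C[C:4]#[CH:3]>>CO[C@@:2]12C[C@@H:1]([CH:5]=[CH:9]1)[CH:3]=[C:4]2C#N`, and what margin does this step give for a further step of its class? As drawn, from left to right, this step is a Diels-Alder reaction with an alkyne as the dienophile.

C2, one end of the diene `CO[C:2]1=[CH:9][CH:5]=[CH:1]C1`, carries the methoxy group, and C1, the other end, carries one hydrogen. Each of these two atoms is also joined to the methylene carbon of the diene's ring. That ring has five atoms. C2-C9 and C5-C1 are drawn double, and C9-C5 is drawn single. In the alkyne `[CH:3]#[C:4]C#N`, C4 carries the cyano group, C3 carries one hydrogen, and C4-C3 is the triple bond. The product side holds one molecule, `CO[C@@:2]12[CH:9]=[CH:5][C@@H:1]([CH:3]=[C:4]1C#N)C2`. Its new bonds are C2-C4 and C1-C3. C2-C4 joins the carbon with the methoxy group to the carbon with the cyano group, and C1-C3 joins the two carbons that carry hydrogen. No drawn bond breaks. C2-C9 drops to a single bond, and C5-C1 drops to a single bond. C9-C5 rises to a double bond. C4-C3 is a double bond on the product side. The new bonds close a ring through C2, C9, C5, C1, C3 and C4, and the methylene carbon bridges C2 and C1 across it.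

Both levels are run on one set of geometries, from B3LYP-D3(BJ)/def2-SVP; a reaction energy is the difference between the separate, relaxed molecules of the two sides; the comparison is of electronic energies in the gas phase. This step's reaction energy reads -32.6 kcal/mol at M06-2X/def2-TZVP and -37.1 kcal/mol at ωB97M-V/def2-TZVP, a shift of -4.5 kcal/mol. For this class (121 counted steps), the shift has its median at -4.1 kcal/mol; -5.1 kcal/mol to -3.3 kcal/mol holds eight of ten; this step is among those counted and lies inside that span. As to a further step of the class, the estimate of the reaction energy at ωB97M-V/def2-TZVP is the value at M06-2X/def2-TZVP less 4.1 kcal/mol, with a margin of 1.0 kcal/mol, that span's farthest reach from its median; what the margin covers is the shift's spread among the counted steps, not the error of either level. Worked on this step, -32.6 kcal/mol less 4.1 kcal/mol makes -36.7 kcal/mol; the value computed at ωB97M-V/def2-TZVP is -37.1 kcal/mol; the two values lie 0.4 kcal/mol apart, inside the margin.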